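As drawn, the step reads `COc1cccc[c:6]1[O:9]/[C:4](C)=[N:2]/C>>COc1cccc[c:6]1[N:2](C)[C:4](C)=[O:9]`. The step drawn here, read from left to right, is a Chapman rearrangement. On the left, C6 is a carbon of a benzene ring, and the ring carbon next to it carries a methoxy group. C6 bears O9, the oxygen of an aryl imidate. C4, the imidate carbon, carries a methyl group, and N2, the imidate nitrogen, carries a second methyl group. The atoms C6, O9, C4 and N2 form an open chain of four atoms, with C6 and N2 at its two ends, and C4-N2 is drawn as a double bond. On the right stands a tertiary amide, in which the benzene ring is attached through nitrogen. Each side of the step is one molecule, and the two molecules are isomers. C6-N2 is the new bond on the product side, and it joins the two ends of the chain. C6-O9 breaks, and O9 keeps no bond to the ring. O9-C4 rises to a double bond, which makes O9 the carbonyl oxygen of the amide. C4-N2 drops to a single bond, which makes N2 the amide nitrogen. On the right, N2 has three carbon neighbours: C6, C4 and its methyl carbon. The class is one in which one molecule becomes another; the geometries, the harmonic frequencies and the energies all come from one level, B3LYP-D3(BJ)/def2-SVP in the gas phase; a reaction energy here is the product side's energy less the reactant side's, taken between the reactant and the product, each at its lowest located minimum; free energies are for ideal gases at 298.15 K, each species at 1 atm. A correction of +1.1 kcal/mol leads from this step's reaction energy of -23.0 kcal/mol in electronic energy to -21.9 kcal/mol in free energy. The entropy term alone comes to +0.5 kcal/mol: as many molecules leave as entered, and what changes is mostly vibration; beside the entropy term stands +0.6 kcal/mol of zero-point energy and thermal enthalpy. Over all 14,077 computed steps in which one molecule becomes another, whatever their class, none larger than 26 non-hydrogen atoms, the middle one of the corrections is 0.0 kcal/mol; four in five stay between -1.7 kcal/mol and +2.8 kcal/mol; a step of an unknown class can go by its electronic reaction energy alone, give or take 2.8 kcal/mol. Set apart as this class, 151 counted steps show a median correction of +1.0 kcal/mol, with +0.4 kcal/mol to +1.9 kcal/mol for four in five; this step lies inside that range. On a further step of the class the estimate of the reaction energy in free energy is its electronic reaction energy plus 1.0 kcal/mol, give or take 0.9 kcal/mol, that range's farthest reach from its median; the margins told here describe the correction's spread, not the reaction energy's accuracy. Here the rule by the count of molecules leaves -23.0 kcal/mol as it stands, and the calculation gives -21.9 kcal/mol: a gap of 1.1 kcal/mol, inside that rule's margin of 2.8 kcal/mol. Worked with the class's median, -23.0 kcal/mol plus 1.0 kcal/mol comes to -22.0 kcal/mol, 0.1 kcal/mol from the computed -21.9 kcal/mol, inside the class's margin of 0.9 kcal/mol; the nearer estimate is the class's.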